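Both paths start from the same two molecules, `C/[N+:3]([CH2-:2])=[CH:1]/c1ccc([N+](=O)[O-])cc1` and `C[C:6]#[C:7]Br`. Each path joins them into a five-membered ring that holds one nitrogen, and each makes two new carbon-carbon bonds in the same step. In the first molecule, the reacting ends are C1, which carries the nitrophenyl group, and C2, a methylene end drawn with a formal minus charge. Between them stands N3, which carries a methyl group and a formal plus charge. In the second molecule, a triple bond joins C6, which carries a methyl group, to C7, which carries the bromine. That triple bond is drawn as a double bond in the ring, the C1-N3 double bond becomes a single bond, and the formal charges are gone from the drawn product.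

The fork lies in how the two molecules line up. For someone making this ring, the practical matter is where the bromine ends up. In one orientation, C1 bonds to C6 and C2 bonds to C7, which puts the bromo-bearing carbon at the unsubstituted carbon: `C/[N+:3]([CH2-:2])=[CH:1]/c1ccc([N+](=O)[O-])cc1.C[C:6]#[C:7]Br>>C[N:3]1[CH2:2][C:7](Br)=[C:6](C)[C@H:1]1c1ccc([N+](=O)[O-])cc1`. In the other, C1 bonds to C7 and C2 bonds to C6, which puts the bromo-bearing carbon at the substituted carbon: `C/[N+:3]([CH2-:2])=[CH:1]/c1ccc([N+](=O)[O-])cc1.C[C:6]#[C:7]Br>>C[N:3]1[CH2:2][C:6](C)=[C:7](Br)[C@@H:1]1c1ccc([N+](=O)[O-])cc1`. Call these the unsubstituted-carbon path and the substituted-carbon path.

That leaves several open questions. Where along each path does the transition state stand? Do the two new bonds form evenly? How are the charges spread over the reacting carbons? How high is each barrier, and does either orientation stand apart?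

By bond order is meant the Wiberg bond order in the IAO basis, by charge the IAO charge, at B3LYP-D3(BJ)/def2-SVP. As for the position of the saddle point, the transition state is early in both paths. Looking at the two alkyne carbons on the unsubstituted-carbon path, the calculation shows C6 with a charge of -0.05 e at the transition state of the bromo-bearing carbon at unsubstituted carbon path and C7 with a charge of -0.23 e. The same two carbons on the substituted-carbon path appear as C6 with a charge of -0.07 e at the transition state of the bromo-bearing carbon at substituted carbon path and C7 with a charge of -0.24 e.

Now for the energies. Energies are given in electronic energy at ωB97M-V/def2-TZVP//B3LYP-D3(BJ)/def2-SVP in the gas phase and a barrier is counted from the separated molecules, unless something else is named. Both orientations share one zero, the two starting molecules apart from each other. Set side by side, the barrier in electronic energy above the separated molecules at ωB97M-V/def2-TZVP//B3LYP-D3(BJ)/def2-SVP in the gas phase on the bromo-bearing carbon at substituted carbon path, 3.2 kcal/mol, and that on the bromo-bearing carbon at unsubstituted carbon path, 2.9 kcal/mol, are about the same. Put as a gap, the barrier in electronic energy above the separated molecules at ωB97M-V/def2-TZVP//B3LYP-D3(BJ)/def2-SVP in the gas phase of the bromo-bearing carbon at unsubstituted carbon path and that of the bromo-bearing carbon at substituted carbon path lie 0.3 kcal/mol apart, which counts as about the same. The verdict on the two orientations is this: the bromo-bearing carbon at unsubstituted carbon path and the bromo-bearing carbon at substituted carbon path lie too close to name a winner. And what of the two ring products, once they are made? Here the reaction energy in electronic energy between the separate, relaxed molecules of the two sides at ωB97M-V/def2-TZVP//B3LYP-D3(BJ)/def2-SVP in the gas phase on the bromo-bearing carbon at substituted carbon path, -90.0 kcal/mol, and that on the bromo-bearing carbon at unsubstituted carbon path, -90.3 kcal/mol, are about the same.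

What sets the two transition states apart? The two paths are about the same in the mean share of their change in bond order that the two forming bonds have made and the charge on C1, all at the transition state. The balance between the two new bonds is a different matter, and here the synchronicity at the transition state of the bromo-bearing carbon at unsubstituted carbon path, 0.73, is smaller than that at the transition state of the bromo-bearing carbon at substituted carbon path, 0.90. Looking at the substituted-carbon path alone, at the transition state of the bromo-bearing carbon at substituted carbon path, C2-C6 and C1-C7 are about equally far along.

And the charge at the methylene end? In the computed structures, the charge on C2 at the transition state of the bromo-bearing carbon at unsubstituted carbon path, -0.22 e, is more positive than that at the transition state of the bromo-bearing carbon at substituted carbon path, -0.25 e.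

As a final look at the barriers, the barrier in electronic energy above the separated molecules at B3LYP-D3(BJ)/def2-SVP in the gas phase on the bromo-bearing carbon at substituted carbon path, 1.0 kcal/mol, and that on the bromo-bearing carbon at unsubstituted carbon path, 0.0 kcal/mol, are about the same.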